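What has to happen to the bonds of `C/[C:1](=[N:8]\O)[C@@H:7]1[O:4][CH2:2]1` to arrive at `C[C:1]([N+:8](O)=[CH2:2])=[CH:7][O-:4]`? One bond is made: N8-C2 forms. Two bonds of the three-membered epoxide ring are given up: C2-O4 breaks, and C7-C2 breaks. The methylene carbon C2 thus leaves both of its ring neighbours and ends on the oxime nitrogen, which is drawn with a positive formal charge in the product, while O4 stays on C7 and is drawn with a negative one. As drawn, C7-O4 remains a single bond on both sides, and the double bond at C1 moves over to C7.

That much can be read from the structures. What they leave open is the height of the saddle point, and a sceptic asks a further thing at once: a height according to which level? Before any energy can be quoted, its convention has to be fixed: unless something else is named, an energy here is an electronic energy at B3LYP-D3(BJ)/def2-SVP in the gas phase, and a barrier is counted from the minimum at the reactant end of the path. The saddle point and the minima on both sides of it were optimised at that level; every other level is a single point on those geometries.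

How does the barrier respond when the dispersion term is left out? Here, in electronic energy in the gas phase, the change from B3LYP-D3(BJ)/def2-SVP to B3LYP/def2-SVP//B3LYP-D3(BJ)/def2-SVP moves the barrier, counted from the minimum at the reactant end of the path, by 0.3 kcal/mol, which counts as about the same. What does the next level do to it? For this one, in electronic energy in the gas phase, the change from B3LYP-D3(BJ)/def2-SVP to M06-2X/def2-TZVP//B3LYP-D3(BJ)/def2-SVP raises the barrier, counted from the minimum at the reactant end of the path, by 8.1 kcal/mol. And the remaining level? In that case, in electronic energy in the gas phase, the change from B3LYP-D3(BJ)/def2-SVP to ωB97M-V/def2-TZVP//B3LYP-D3(BJ)/def2-SVP raises the barrier, counted from the minimum at the reactant end of the path, by 3.4 kcal/mol.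

With the shifts known, which heights do they connect? Computed for this step, on the geometries optimised at B3LYP-D3(BJ)/def2-SVP, the saddle point's and those of the minima on both sides, the barrier in electronic energy above the minimum at the reactant end of the path in the gas phase comes to 61.6 kcal/mol at B3LYP-D3(BJ)/def2-SVP, 61.9 kcal/mol at B3LYP/def2-SVP, 69.7 kcal/mol at M06-2X/def2-TZVP and 65.0 kcal/mol at ωB97M-V/def2-TZVP.

Where does the product minimum lie relative to the reactant minimum? The geometry's own level yields a reaction energy in electronic energy between the minima at the two ends of the path at B3LYP-D3(BJ)/def2-SVP in the gas phase that comes to 5.4 kcal/mol. The single points then supply a reaction energy in electronic energy between the minima at the two ends of the path at B3LYP/def2-SVP//B3LYP-D3(BJ)/def2-SVP in the gas phase that comes to 6.3 kcal/mol. Next stands a reaction energy in electronic energy between the minima at the two ends of the path at M06-2X/def2-TZVP//B3LYP-D3(BJ)/def2-SVP in the gas phase that comes to 16.1 kcal/mol. The list closes with a reaction energy in electronic energy between the minima at the two ends of the path at ωB97M-V/def2-TZVP//B3LYP-D3(BJ)/def2-SVP in the gas phase that comes to 16.5 kcal/mol.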